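The bonds in question belong to the reaction `CC(C)O/C=[C:8]1\[CH2:9][C:6](=O)[O:7]1>>CC(C)OC=[C:8]=[O:7].O=[C:6]=[CH2:9]`: C9-C8 and C6-O7 have to break, and no new connection between separate atoms has to be made. The step drawn here, read from left to right, is a [2+2] cycloreversion of a 4-alkylidene beta-lactone to two ketenes. The reactant is a four-membered lactone whose ring runs from C8 through C9, C6 and O7 back to C8. C6 is the carbonyl carbon, bearing an exocyclic oxygen and bonded to the ring oxygen O7. C9 is a methylene carbon between C6 and C8. C8 holds O7 and C9 in the ring and, outside it, a double bond to a carbon that bears one hydrogen and an isopropoxy group. C9-C8 and C6-O7 are opposite edges of the ring, and breaking them divides it into two fragments. One fragment holds C8 and O7: O7-C8 rises to a double bond, and the product is isopropoxyketene, with C8 as the central carbon of its ketene unit. The other fragment holds C9 and C6: C9-C6 rises to a double bond, and the product is unsubstituted ketene, with C6 as its central carbon and C9 as its methylene end. The structures are the gas-phase ones throughout, and a solvent model is laid on them in single-point calculations; the level is B3LYP-D3(BJ)/def2-SVP throughout, and the kind of energy is electronic; a barrier is counted from the reactant at its lowest located minimum. The barrier of this step is 49.3 kcal/mol in the gas phase, 47.0 kcal/mol in a conductor-like polarizable continuum model of toluene; that makes a shift of -2.3 kcal/mol. Across the 55 steps counted in this class, the same change of medium shifts the barrier by -2.5 kcal/mol in the median, and by -3.6 kcal/mol to -1.5 kcal/mol in eight of ten; this step belongs to those counted and lies within that span. As for a further step of this class, take 2.5 kcal/mol off its barrier in the gas phase to estimate the one in the conductor-like model of toluene; the margin that goes with the estimate is 1.1 kcal/mol, the span's greatest distance from the median; that margin is on the change of medium alone. For the step at hand, 49.3 kcal/mol less 2.5 kcal/mol gives 46.8 kcal/mol; the calculation in the conductor-like model of toluene gives 47.0 kcal/mol, and that leaves 0.2 kcal/mol, inside the margin; the barrier in the gas phase, left as it is, lies 2.3 kcal/mol from the value computed in the conductor-like model of toluene.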